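In `CC(C)=[C:5]=[O:9]` two methyl groups sit on the carbon next to C5, which carries O9. In `O=[C:7]=[CH:1]Br` a bromine and a hydrogen sit on C1, and C1 is bonded to C7, which carries an oxygen. Across the two molecules, C1-C5 forms and C7-O9 forms, while C1-C7 drops to a single bond and C5-O9 drops to a single bond. In the product `CC(C)=[C:5]1[O:9][C:7](=O)[C@H:1]1Br` the two methyl groups sit on an exocyclic double bond at C5, and the bromine stays on C1. That product is drawn with a four-membered ring. The step drawn here, read from left to right, is a [2+2] cycloaddition of two ketenes to a 4-alkylidene beta-lactone (the diketene type).

From these structures the forecaster reasoned that the methyl groups push density onto O9 and that the bromine makes C7 electrophilic. That match should ease the barrier, while the substitution at C5 and the closing of a small ring should still cost energy. For the overall change, the forecaster argued that two strong sigma bonds replace two weak cumulene pi bonds. The small lactone ring would give some of that gain back, and the step should still run clearly downhill.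

The drawn structures fix the connectivity and leave the energies open. What follows is electronic energy at ωB97M-V/def2-TZVP on geometries from B3LYP-D3(BJ)/def2-SVP in the gas phase wherever nothing else is named, with each barrier counted from the separated molecules. For the climb to the saddle point, the calculation gives a barrier of 20.2 kcal/mol in electronic energy above the separated molecules at ωB97M-V/def2-TZVP//B3LYP-D3(BJ)/def2-SVP in the gas phase. The blind forecast of 25.0 kcal/mol for the barrier in electronic energy above the separated molecules at ωB97M-V/def2-TZVP//B3LYP-D3(BJ)/def2-SVP in the gas phase lies 4.8 kcal/mol over the calculated value. Across the whole step, the calculation arrives at a -36.6 kcal/mol reaction energy in electronic energy between the separate, relaxed molecules of the two sides at ωB97M-V/def2-TZVP//B3LYP-D3(BJ)/def2-SVP in the gas phase. As for the overall energy change, the blind forecast of -22.0 kcal/mol for the reaction energy in electronic energy between the separate, relaxed molecules of the two sides at ωB97M-V/def2-TZVP//B3LYP-D3(BJ)/def2-SVP in the gas phase lies 14.6 kcal/mol over the calculated value.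

How far does that barrier depend on the level of theory, with the geometries kept? On the geometries optimised at B3LYP-D3(BJ)/def2-SVP, the saddle point's and those of the minima on both sides, the barrier in electronic energy above the separated molecules in the gas phase comes to 17.9 kcal/mol at B3LYP-D3(BJ)/def2-SVP, 21.2 kcal/mol at B3LYP/6-31G(d), 19.3 kcal/mol at B3LYP-D3(BJ)/def2-TZVP, 21.7 kcal/mol at ωB97X-D/def2-SVP and 20.2 kcal/mol at ωB97M-V/def2-TZVP. Taken one at a time, set against B3LYP-D3(BJ)/def2-SVP, B3LYP-D3(BJ)/def2-TZVP//B3LYP-D3(BJ)/def2-SVP raises the barrier, counted from the separated molecules, by 1.4 kcal/mol, both in electronic energy in the gas phase. Likewise, set against B3LYP-D3(BJ)/def2-SVP, B3LYP/6-31G(d)//B3LYP-D3(BJ)/def2-SVP raises the barrier, counted from the separated molecules, by 3.3 kcal/mol, both in electronic energy in the gas phase. In the same comparison, set against B3LYP-D3(BJ)/def2-SVP, ωB97X-D/def2-SVP//B3LYP-D3(BJ)/def2-SVP raises the barrier, counted from the separated molecules, by 3.8 kcal/mol, both in electronic energy in the gas phase.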